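`[CH:8]#[N+:4][CH2-:3].C1CC1[CH:1]=[CH2:9]>>C1CC1[C@@H:1]1[CH2:3][N:4]=[CH:8][CH2:9]1`

`[CH:8]#[N+:4][CH2-:3].N#CC[CH:1]=[CH2:9]>>N#CC[C@@H:1]1[CH2:3][N:4]=[CH:8][CH2:9]1`

As drawn, from left to right, either reaction is a 1,3-dipolar cycloaddition of a nitrile ylide to an alkene.

One group separates the two structures: C1 of the alkene carries a cyclopropyl ring in the cyclopropyl member and a cyanomethyl group, a methylene bearing a cyano group, in the cyanomethyl member. Everything else in the reactants is common to both. The nitrile ylide is the same molecule in each, a chain of three heavy atoms in which the terminal carbon C8 is triply bonded to the positively charged N4, and N4 is joined to the negatively charged methylene carbon C3. The other alkene carbon, C9, is a terminal methylene. In both members C8-C9 and C3-C1 form, and C9-C1 drops to a single bond. No bond breaks as drawn. The varied group sits directly on C1, an atom that gains a bond. Each product is a five-membered cyclic imine, its ring made of C1, C3, N4, C8 and C9, with the nitrogen doubly bonded to C8 and the varied group on C1.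

Each structure is the one optimised at B3LYP-D3(BJ)/def2-SVP, whatever the level of its energy; the numbers compared are electronic energies in the gas phase; gaps of 1.0 kcal/mol or less are left uncalled; the two barriers have the same kind of zero: the separated molecules.

The cyclopropyl member's barrier stands at 6.2 kcal/mol and the cyanomethyl member's at 3.2 kcal/mol at B3LYP-D3(BJ)/def2-SVP; the cyanomethyl member's is the lower by 3.0 kcal/mol.

For the cyclopropyl member the barrier at ωB97M-V/def2-TZVP is 8.8 kcal/mol, for the cyanomethyl member it is 5.9 kcal/mol: the cyanomethyl member has the lower barrier, by 2.9 kcal/mol.

With the change of level the cyclopropyl member's barrier moves by +2.6 kcal/mol and the cyanomethyl member's by +2.7 kcal/mol; taken as the cyanomethyl member's barrier less the cyclopropyl member's, the gap is -3.0 kcal/mol at B3LYP-D3(BJ)/def2-SVP and -2.9 kcal/mol at ωB97M-V/def2-TZVP, a move of 0.1 kcal/mol.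

For the 84 pairs counted in this class, which 96 reactions make up, the median size of a barrier's move is 2.8 kcal/mol, that of a gap's move 0.2 kcal/mol; 0.5 kcal/mol or less is the move of eight gaps in ten; of the 57 pairs whose gap is called at B3LYP-D3(BJ)/def2-SVP, the order at ωB97M-V/def2-TZVP is the same in 56, the reverse in none and too close to call in 1; the class's count takes in this pair too.

For a further pair of this class, take the gap at B3LYP-D3(BJ)/def2-SVP as the estimate of the gap at ωB97M-V/def2-TZVP, usually to within 0.5 kcal/mol; against a gap's 0.2 kcal/mol, a barrier's own median move is 2.8 kcal/mol: twice as much or more; what is counted is what the change of level does to a pair's gap, not the error of either level.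

The gap of this pair moves by 0.1 kcal/mol, which lies within the 0.5 kcal/mol that covers eight cases of ten; the cyanomethyl member has the lower barrier at B3LYP-D3(BJ)/def2-SVP and at ωB97M-V/def2-TZVP alike: the order holds.

How often such an estimate holds was counted on some computed cases of the class; for further cases it may hold less often.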